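The forecaster could see the two drawn molecules, the list of bonds that change, and the setting of the calculation; it could see no energy, no length and no bond order. What the drawings show is this: partner A is `COC(=O)[C:3](C#N)=[N+:1]=[N-:4]`, which bears N1, C3 and N4, and partner B is `[CH2:6]=[CH:9]SC`, which bears C6 and C9. In partner A the carbon C3 carries a methyl ester group and a cyano group and is joined to N1, which in turn is joined to the terminal nitrogen N4. In partner B the methylene carbon C6 is doubly bonded to C9, and C9 carries the methylthio group. The product `COC(=O)[C@:3]1(C#N)[CH2:6][C@H:9](SC)[N:4]=[N:1]1` is a ring of five atoms as drawn, made of C3, N1, N4, C9 and C6. To reach it, C3-C6 forms and N4-C9 forms, while C6-C9 and C3-N1 each drop to a single bond. In the ring the methylthio group stands on the carbon next to nitrogen.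

The forecaster reasoned that the ester and the cyano group would leave the dipole poor in electrons at C3. It reasoned that the sulfur lone pair would push electron density toward C6. The leading interaction was expected to run from the filled orbital of the alkene to the empty orbital of the dipole. From this matching the forecaster concluded that the barrier should lie below that of an unactivated cycloaddition, and it thought that distortion of two neutral molecules would still keep a barrier in place. The forecaster pictured a polar and uneven closing of the ring. The contact between C3 and C6 was expected to be the more developed of the two at the saddle point. The contact between N4 and C9 was expected to remain clearly the longer one, and the forecaster thought that sulfur would steady positive charge building on C9. The transition state as a whole was expected to lie early on the path.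

The geometry comes before any energy. In the optimised saddle point the reacting atoms form a ring of five atoms, with the ester carbonyl group s-cis to the C3-N1 bond, and the path runs in one stage. The carbon-carbon contact is found with C3-C6 at 2.18 Å at the transition state, against C3-C6 at 1.53 Å at the product end of the path. On this distance, the blind forecast of 2.20 Å for C3-C6 at the transition state came out 0.02 Å too long, which counts as a hit. The carbon-nitrogen contact appears as N4-C9 at 2.13 Å, and the closed ring has N4-C9 at 1.48 Å at the product end of the path. The blind forecast of 2.72 Å for N4-C9 at the transition state came out 0.59 Å too long.

How far the bonding itself has come is a question for bond orders; here the charges are IAO charges and the bond orders are of Wiberg's kind, in the IAO basis, at B3LYP-D3(BJ)/def2-SVP. For the two new bonds, the bond order of C3-C6 at the transition state, 0.39, and that of N4-C9, 0.38, are about the same. The alkene bond shows a C6-C9 bond order of 1.46 at the transition state, and inside partner A the calculation has a C3-N1 bond order of 1.12 and an N1-N4 bond order of 2.26. As a measure of progress, on average the two forming bonds stand at 39% of their change in bond order. Regarding the place of the saddle point on the path, the blind forecast that the transition state would be early holds: the transition state is early.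

The flow of charge between the two molecules can be stated as well: partner B has given up 0.08 e of charge at the transition state.

The height of the saddle point remains. As a convention, energies are given in enthalpy at ωB97X-D/def2-TZVP//B3LYP-D3(BJ)/def2-SVP in the gas phase, unless something else is named, and a barrier is counted from the separated molecules. The cost of reaching the saddle-point geometry can be split between the two molecules and their mutual attraction: the 29.5 kcal/mol of electronic energy to distort partner A, the 9.4 kcal/mol of electronic energy to distort partner B and the electronic interaction energy of -22.1 kcal/mol between them add up to the barrier of 16.8 kcal/mol in electronic energy above the separated molecules at B3LYP-D3(BJ)/def2-SVP in the gas phase. Between the two distortion terms, the electronic distortion energy of partner B at B3LYP-D3(BJ)/def2-SVP in the gas phase, 9.4 kcal/mol, is smaller than that of partner A, 29.5 kcal/mol. A continuum of acetonitrile has also been tried: going from the gas phase to the SMD (solvation model based on density) continuum model of acetonitrile at B3LYP-D3(BJ)/def2-SVP, in electronic energy, moves the barrier, counted from the separated molecules, by 0.1 kcal/mol, which counts as about the same. Across the whole step the computed balance is a -21.2 kcal/mol reaction energy in enthalpy between the separate, relaxed molecules of the two sides at ωB97X-D/def2-TZVP//B3LYP-D3(BJ)/def2-SVP in the gas phase. The activation energy depends on the functional: with the saddle point and the minima on both sides kept as optimised at B3LYP-D3(BJ)/def2-SVP, the barrier in enthalpy above the separated molecules in the gas phase comes to 17.3 kcal/mol at B3LYP-D3(BJ)/def2-SVP, 21.0 kcal/mol at B3LYP-D3(BJ)/def2-TZVP, 19.9 kcal/mol at PBE0-D3(BJ)/def2-TZVP, 23.3 kcal/mol at ωB97M-V/def2-TZVP and 25.8 kcal/mol at ωB97X-D/def2-TZVP. For the activation enthalpy itself, the blind forecast of 12.0 kcal/mol for the barrier in enthalpy above the separated molecules at ωB97X-D/def2-TZVP//B3LYP-D3(BJ)/def2-SVP in the gas phase came out 13.8 kcal/mol too low.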